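`O=c1o[c:6](C(F)(F)F)[cH:7][cH:5][cH:2]1.FC(F)(F)[C:9]#[CH:1]>>O=C1O[C@:6]2(C(F)(F)F)[CH:7]=[CH:5][C@H:2]1[C:9](C(F)(F)F)=[CH:1]2`

`C[c:6]1oc(=O)[cH:2][cH:5][cH:7]1.FC(F)(F)[C:9]#[CH:1]>>C[C@:6]12OC(=O)[C@H:2]([CH:5]=[CH:7]1)[C:9](C(F)(F)F)=[CH:1]2`

As drawn, from left to right, either reaction is a Diels-Alder reaction of a 2-pyrone with an alkyne.

The alkyne is the same in the trifluoromethyl member and the methyl member: a terminal alkyne whose C9 carries a trifluoromethyl group and whose C1 carries a hydrogen. The pyrone skeleton is also shared. It is a six-membered ring with a carbonyl carbon, a ring oxygen and the four carbons C6, C7, C5 and C2, in that order around the ring. C6 is bonded to the ring oxygen, C2 is bonded to the carbonyl carbon, and C7, C5 and C2 each carry a hydrogen.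

In both reactions, two bonds form, C2-C9 and C6-C1, and none breaks. C2-C5 and C7-C6, drawn as double bonds in the pyrone, each drop to a single bond. C5-C7 rises to a double bond. C9-C1, a triple bond in the alkyne, is a double bond in the product.

The one group that differs stands on C6: a trifluoromethyl group in the trifluoromethyl member and a methyl group in the methyl member. It therefore sits directly on a reacting atom, one that gains a bond in C6-C1.

Each product is a bridged bicyclic lactone with C2 and C6 as bridgeheads. Three bridges link them: the lactone's carbonyl carbon and oxygen, the C5-C7 alkene, and the C9-C1 alkene. The varied group stays on bridgehead C6, and the trifluoromethyl group from the alkyne stays on C9.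

Every barrier below is computed at B3LYP-D3(BJ)/def2-SVP in the gas phase; a gap is called only where it is larger than 1.0 kcal/mol; the geometries come from B3LYP-D3(BJ)/def2-SVP for both kinds of energy, the harmonic frequencies from the same level; for either member a barrier is the height above the separated molecules; a free energy here means 298.15 K and an ideal gas at 1 atm for every molecule; at the saddle point the two molecules move as one: of two molecules' translation and rotation only one molecule's is left, and the free energy counts that loss where the electronic energy does not.

In electronic energy one finds a barrier of 15.1 kcal/mol for the trifluoromethyl member and of 16.4 kcal/mol for the methyl member; the gap is 1.3 kcal/mol, and the lower barrier is the trifluoromethyl member's.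

For the trifluoromethyl member the barrier in free energy is 28.3 kcal/mol, for the methyl member it is 29.6 kcal/mol; between the two lies a gap of 1.3 kcal/mol, the trifluoromethyl member being the lower.

The trifluoromethyl member's barrier moves by +13.2 kcal/mol from electronic energy to free energy, the methyl member's by +13.2 kcal/mol: taken as the methyl member's barrier less the trifluoromethyl member's, the gap is +1.3 kcal/mol before the change and after, no move to the tenth.

Taking the counted pairs of the class together, 533 pairs of 315 reactions, a barrier's move has a median size of 13.3 kcal/mol, a gap's move one of 0.6 kcal/mol, and eight of ten gaps move by no more than 1.9 kcal/mol; where the gap is called in electronic energy, in 344 pairs, the order holds in free energy in 265, turns in 4 and is too close to call in 75; this pair is one of those counted.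

If a further pair of this class is in question, carry the gap over from electronic energy to free energy unchanged and allow 1.9 kcal/mol, which covers eight cases of ten; a single barrier is another matter: its median move, 13.3 kcal/mol, is at least twice the gap's, 0.6 kcal/mol; none of these numbers says how accurate the harmonic treatment is.

The gap of this pair moves by 0.0 kcal/mol, which lies within the 1.9 kcal/mol of eight in ten; the order of the two holds, with the trifluoromethyl member the lower in electronic energy as in free energy.

How often such an estimate holds was counted on some computed cases of the class; for further cases it may hold less often.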